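`C[CH2:6][OH:8].FC(F)[C:3](C1CC1)=[O:5]>>C[CH:6]=[O:8].FC(F)[C@H:3](C1CC1)[OH:5]`

`C[CH2:6][OH:8].c1coc([C:3](C2CC2)=[O:5])n1>>C[CH:6]=[O:8].c1coc([C@@H:3](C2CC2)[OH:5])n1`

One class holds both reactions shown: taken from left to right as drawn, either one is an uncatalysed transfer of two hydrogens from an alcohol to a carbonyl group.

Both reactions have ethanol on the left-hand side and acetaldehyde on the right-hand side, and in both the other partner carries a cyclopropyl ring on the labelled carbon C3. On the left-hand side this partner is a ketone, on the right-hand side a secondary alcohol. The right-hand side has two bonds that are absent from the left-hand side: H6-C3 forms and H8-O5 forms. Two bonds of the left-hand side are gone: H6-C6 breaks and O8-H8 breaks. C6-O8 rises to a double bond, and C3-O5 drops to a single bond.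

The one group that is changed stands on C3. In the difluoromethyl member it is a carbon bearing two fluorines and one hydrogen; in the oxazol-2-yl member it is an oxazole ring, joined to C3 through the ring carbon that lies between the ring oxygen and the ring nitrogen. That ring has five atoms. On each side of either reaction the group sits directly on C3, which is one of the atoms whose bonds change: on the left-hand side beside the doubly bonded O5, on the right-hand side beside H6 and the hydroxyl oxygen O5.

Lower means more negative or less positive, and a lower member is named only where the two differ by more than 1.0 kcal/mol; both reaction energies are defined alike: the difference between the separate, relaxed molecules of the two sides, with the left-hand side subtracted; gas phase and electronic energy are common to the four reaction energies; structures are not part of the comparison: reactants and products are those optimised at B3LYP-D3(BJ)/def2-SVP for both levels.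

The difluoromethyl member's reaction energy at B3LYP/def2-SVP amounts to 0.7 kcal/mol, the oxazol-2-yl member's to 6.3 kcal/mol: the difluoromethyl member is lower in reaction energy by 5.6 kcal/mol.

At B3LYP-D3(BJ)/def2-SVP the difluoromethyl member shows a reaction energy of 0.1 kcal/mol, the oxazol-2-yl member one of 5.6 kcal/mol; the difluoromethyl member's reaction energy is the lower of the two, by 5.5 kcal/mol.

On paper, the oxazol-2-yl member's reaction forwards and the difluoromethyl member's backwards add up to an exchange, whose energy is the oxazol-2-yl member's reaction energy less the difluoromethyl member's.

As the level changes, the difluoromethyl member's reaction energy shifts by -0.6 kcal/mol, the oxazol-2-yl member's by -0.7 kcal/mol; the difference was +5.6 kcal/mol and becomes +5.5 kcal/mol: a change of 0.1 kcal/mol.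

For 249 pairs from 225 reactions of the class, 0.2 kcal/mol is the median size of a difference's change, 0.6 kcal/mol that of a reaction energy's shift; in eight pairs out of ten the change is 0.4 kcal/mol or less; a lower member can be named at B3LYP/def2-SVP in 162 pairs: at B3LYP-D3(BJ)/def2-SVP the same member is lower in 152, the other in none, and the call is too close in 10; that count includes this pair.

For a pair of the class that was not counted, the difference at B3LYP/def2-SVP is kept as the estimate at B3LYP-D3(BJ)/def2-SVP, with 0.4 kcal/mol either way covering eight cases out of ten; the lower member stays the lower in 152 of 162 pairs that can be ranked; one reaction energy alone shifts by 0.6 kcal/mol in the median, at least double the 0.2 kcal/mol of a difference; the accuracy of either level is not what these counts test.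

In this pair the difference changes by 0.1 kcal/mol, within the rule's 0.4 kcal/mol; the ranking is the same both times: the difluoromethyl member lies lower at B3LYP/def2-SVP and at B3LYP-D3(BJ)/def2-SVP.

How often such an estimate holds was counted on some computed cases of the class; for further cases it may hold less often.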